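`C=C(C)[CH:5]([OH:9])[O:4][CH:6](C)C`

The bonds to be made and broken here run between the atoms C5, O4, C6 and O9, in this reaction: `C=C(C)[CH:5]([OH:9])[O:4][CH:6](C)C>>C=C(C)[CH:5]=[O:4].C[CH:6](C)[OH:9]`. The bonds that change in this step: a carbon-oxygen bond forms, two carbon-oxygen bonds break and a carbon-oxygen single bond becomes a double bond; the members of its class, steps that start from one molecule, drawn from two public data sets and recomputed here, share this pattern. Membership goes by the changing bonds and by which of them share an atom, not by what else the molecule bears; the largest member has 10 non-hydrogen atoms.

What is the reactant? It is a single molecule, `C=C(C)[CH:5]([OH:9])[O:4][CH:6](C)C`; read it outward from C5. That carbon bears one hydrogen, the hydroxyl oxygen O9, the ether oxygen O4 and an isopropenyl group, whose central carbon carries a methylene end and a methyl group. Two oxygens on one carbon, one of them with a hydrogen on it: you are looking at a hemiacetal. And what stands on the far side of O4? The atom O4 links C5 to C6, and C6 bears one hydrogen and two methyl groups, the carbon at the centre of an isopropyl group.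

Now the changes, all in the same step. C6-O9 forms, C6-O4 breaks, O9-C5 breaks, and C5-O4 rises to a double bond. At the saddle point the reacting atoms C5, O4, C6 and O9 form a ring of four atoms.

What comes out? Two molecules: the aldehyde `C=C(C)[CH:5]=[O:4]`, whose C5 now bears O4 as its carbonyl oxygen, and the alcohol `C[CH:6](C)[OH:9]`, whose C6 now bears O9 as its hydroxyl group.

In this class one molecule passes through the saddle point; its barriers here are measured from the minimum at the reactant end of the path, at B3LYP-D3(BJ)/def2-SVP, on that level's own geometries and harmonic frequencies, the gas ideal at 1 atm, 298.15 K. Three terms lead from the electronic barrier to the free energy of activation: zero-point energy, thermal enthalpy, and minus the temperature times the entropy, each as a change. The electronic barrier of this step, 71.6 kcal/mol, becomes 69.3 kcal/mol in free energy: the correction amounts to -2.3 kcal/mol. Counted over 110 of the class's steps, the correction has a median of -2.1 kcal/mol; the middle four fifths reach from -3.4 kcal/mol to -0.9 kcal/mol; the step told here lies inside that range. To estimate a further step of this class, take 2.1 kcal/mol off its electronic barrier and expect to be within 1.3 kcal/mol, as for at least four in five counted steps. On this step the rule predicts 69.5 kcal/mol, the calculation finds 69.3 kcal/mol, 0.2 kcal/mol away, inside the margin.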